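Student: How far does the barrier of this step depend on the kind of calculation behind it, and what do I allow for on a next step of its kind?

Tutor: Begin with the groups on the reactant as drawn in `N/[C:7](O[CH:6]=[O:3])=[CH:4]\O>>N[C@:7]12O[C@H:6]1[O:3][C@@H:4]2O`: C7 carries an amino group and the single-bonded oxygen of a formate ester, and C4 carries a hydroxyl group and one hydrogen. A class here gathers steps in which the same bonds change; in this step a carbon-carbon bond forms, a carbon-oxygen bond forms, a carbon-carbon double bond becomes a single bond and a carbon-oxygen double bond becomes a single bond; its fellow members are steps that start from one molecule, from a public data set, recomputed here. Of a structure only the changing bonds, and which of them have an atom in common, decide on membership; 9 non-hydrogen atoms is the largest member's size. The reactant is one open-chain molecule. Its carbon-carbon double bond joins C7 and C4, and its formyl group, made up of C6 with one hydrogen and double-bonded O3, is attached to C7 through the ester oxygen. In the step, C7-C6 forms and C4-O3 forms, while C7-C4 drops to a single bond and C6-O3 drops to a single bond. The product is bicyclic: a three-membered ring of C7, the ester oxygen and C6 shares the new C7-C6 bond with a four-membered ring of C7, C6, O3 and C4. O3 now links C6 to C4, and C7 now bears the amino group beside its three ring bonds. On geometries from B3LYP-D3(BJ)/def2-SVP throughout: electronic energies in the gas phase, with barriers from the minimum at the reactant end of the path. -2.3 kcal/mol: by so much this step's barrier moves from M06-2X/def2-TZVP, 67.3 kcal/mol, to ωB97M-V/def2-TZVP, 65.0 kcal/mol. The 118 steps of its class computed alike show -1.8 kcal/mol in the median for that change, eight of ten between -2.7 kcal/mol and -0.7 kcal/mol: this step lies inside that span. For a next step of this class computed alike, add the class's median to its barrier at M06-2X/def2-TZVP and allow 1.1 kcal/mol either way for the barrier at ωB97M-V/def2-TZVP: it held in eight of ten or more of these steps. If nothing is added, this step's barrier at M06-2X/def2-TZVP is 2.3 kcal/mol off the one at ωB97M-V/def2-TZVP; once the median is added the distance is 0.5 kcal/mol (the sum: 65.5 kcal/mol): within the allowance. This step is one of the 118 steps counted.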